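How far along its path does the saddle point of this step lie, and does the step go with its class?

Let us take it slowly and start at the reactant end of the path, with every bond still as drawn on the left of this reaction: `C/[N:5]=[C:9](\C)[O:4][c:1]1ccc(Br)cc1>>C[N:5]([C:9](C)=[O:4])[c:1]1ccc(Br)cc1`. As drawn, from left to right, this step is a Chapman rearrangement.

Read the left side atom by atom. The reactant `C/[N:5]=[C:9](\C)[O:4][c:1]1ccc(Br)cc1` is an aryl imidate. Its central carbon, C9, carries a methyl group, a double bond to N5 and a single bond to O4. N5 carries a methyl group of its own and has no bond to the benzene ring. O4 stands between C9 and C1. C1 is a carbon of that benzene ring, and the ring carries a bromine on the carbon opposite C1. The two ring carbons next to C1 each hold one hydrogen. No atom in the molecule bears a formal charge.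

Now the right side. The product `C[C:9](=[O:4])[N:5](C)[c:1]1ccc(Br)cc1` is an amide. C9 still carries its methyl group, but it now has a double bond to O4 and a single bond to N5. O4 has no other partner. N5 is now bound to three carbons: its methyl carbon, C9 and C1. The benzene ring and its bromine stay as drawn, and the ring now stands on nitrogen where it stood on oxygen.

Set the two sides against each other. C1-O4 breaks and C1-N5 forms, so the aryl group passes from O4 to N5 within one molecule. In the drawing, O4-C9 rises to a double bond and C9-N5 drops to a single bond. The methyl groups on C9 and N5 stay where they are, and no hydrogen moves. Left and right hold the same atoms, so the step is an isomerisation of a single molecule, with no second partner. How far have C1-O4 and C1-N5 come at the saddle point?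

How far a bond has come means the share that it has made of its change in Wiberg bond order between the path's two ends; energies are electronic, at B3LYP-D3(BJ)/def2-SVP, in the gas phase, counted from the minimum at the reactant end of the path. The barrier comes to 40.1 kcal/mol, the reaction energy to -18.9 kcal/mol. The saddle point in numbers: C1-N5 1.81 Å (bond order 0.52) and C1-O4 1.69 Å (bond order 0.59). 45%: so far, on the mean, the two forming and breaking bonds have come at the saddle point; over 144 steps of the class, computed alike, the median is 46%, and the middle eight tenths run from 45% to 47%: this step lies at the lower edge of that span, within a point of its end. Cut in two at their median reaction energy, -18.8 kcal/mol, these steps stand so: the more downhill half has its saddle points at a median of 46%, the other half at 46%: within a point of each other: in this class the two halves do not part; this step is of the more downhill half. The 167 classes computed alike, cut in three by their median reaction energies: in the most downhill third (-107.9 kcal/mol to -35.0 kcal/mol) the classes' saddle points lie at a median of 26%, in the middle third at 39%, in the third at the uphill end (-7.8 kcal/mol to +38.4 kcal/mol) at 51%; this step's class, at -18.8 kcal/mol, is of the middle third; for related steps textbooks know this direction, the more downhill the earlier the saddle point, as the Hammond postulate. Eight of ten or more of the steps of this step's class keep within one point of its median; allow for as much on a next step of the class.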